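`CC(C)(C)[S@@:5](=[O:4])[S:8][CH2:9]C1CC1>>CC(C)(C)[S:5][OH:4].C1CC1[CH:9]=[S:8]`

`CC(C)(C)[S@:5](=[O:4])[S:8][CH2:9]c1cc(F)cc(F)c1>>CC(C)(C)[S:5][OH:4].Fc1cc(F)cc([CH:9]=[S:8])c1`

The two reactions shown share their class: either one, taken from left to right as drawn, is a syn elimination of a thiosulfinate over five centres, giving a thiocarbonyl compound and a sulfenic acid.

The cyclopropyl member and the 3,5-difluorophenyl member share one core on the left-hand side: a tert-butyl group on S5, O4 double-bonded to S5, S5 single-bonded to S8, and S8 bonded to C9, a methylene carbon that carries H9. Each left-hand side is one molecule, the thiosulfinate. Each right-hand side is two molecules: a sulfenic acid that holds S5, O4 and H9, and a thiocarbonyl compound that holds C9 and S8. The sulfenic acid is one and the same compound for both members.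

The right-hand side has a new bond, H9-O4. The H9-C9 bond and the S8-S5 bond are lost. C9-S8 rises to a double bond, and S5-O4 drops to a single bond.

The one group that is changed stands on C9. In the cyclopropyl member it is a three-carbon ring, joined to C9 through one ring carbon. In the 3,5-difluorophenyl member it is a benzene ring, joined to C9 through one ring carbon, and each of its two fluorine atoms stands on a ring carbon two bonds away from that one. On the left-hand side the group is attached to the thiosulfinate at C9, an atom whose bonds change. On the right-hand side it is attached at C9 of the thiocarbonyl compound.

One definition serves both members: right-hand side less left-hand side, taken between the separate, relaxed molecules of the two sides; reactants and products keep their gas-phase structures, and the solvent model is applied to these in a single-point calculation; the reaction energies compared are electronic ones, from the single level B3LYP-D3(BJ)/def2-SVP; lower means further towards the negative; at 1.0 kcal/mol or less apart, two reaction energies are too close to call.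

The cyclopropyl member's reaction energy in the gas phase amounts to 16.1 kcal/mol, the 3,5-difluorophenyl member's to 15.4 kcal/mol: a difference of 0.7 kcal/mol, too close to call.

In a conductor-like polarizable continuum model of acetonitrile, 12.2 kcal/mol is computed as the reaction energy of the cyclopropyl member, 13.4 kcal/mol as that of the 3,5-difluorophenyl member: a difference of 1.2 kcal/mol, and the cyclopropyl member lies lower.

On paper, the 3,5-difluorophenyl member's reaction forwards and the cyclopropyl member's backwards add up to an exchange, whose energy is the 3,5-difluorophenyl member's reaction energy less the cyclopropyl member's.

As the medium changes, the cyclopropyl member's reaction energy shifts by -3.9 kcal/mol, the 3,5-difluorophenyl member's by -2.0 kcal/mol; the difference reads -0.7 kcal/mol in the gas phase and +1.2 kcal/mol in the conductor-like model of acetonitrile and so changes by 1.9 kcal/mol.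

The count for this class covers 82 pairs built from 64 reactions: this change of medium shifts a reaction energy by 2.2 kcal/mol and the difference within a pair by 0.5 kcal/mol, median sizes; in eight pairs out of ten the difference changes by at most 1.1 kcal/mol; of 65 pairs with a lower member in the gas phase, that member is still the lower in the conductor-like model of acetonitrile in 60, the other one in none, and the call is too close in 5; this pair was itself counted for the class.

For one more pair from the class, take the difference as it stands in the gas phase and use that value in the conductor-like model of acetonitrile: eight pairs out of ten stay within 1.1 kcal/mol; in 60 of the 65 ranked pairs the lower member stays the same; one reaction energy alone shifts by 2.2 kcal/mol in the median, at least double the 0.5 kcal/mol of a difference; agreement between the two settings is counted; the accuracy of the continuum model is a separate matter.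

The rule, applied to this pair, misses by 1.9 kcal/mol, outside the 1.1 kcal/mol allowed; the call is too close in the gas phase; in the conductor-like model of acetonitrile the lower reaction energy belongs to the cyclopropyl member.

How often such an estimate holds was counted on some computed cases of the class; for further cases it may hold less often.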